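Which bonds have to be made and broken in `Fc1c(F)c(F)c([CH2:5][C:4]Cl)c(F)c1F>>Fc1c(F)c(F)c(/[CH:5]=[CH:4]/Cl)c(F)c1F`? H5-C4 forms. H5-C5 breaks.

As drawn, from left to right, this step is a 1,2-shift of hydrogen in a singlet carbene.

What is the molecule on the left? It is a neutral pentafluorophenyl compound with a two-carbon chain on its ring: five ring carbons hold fluorine atoms, and the sixth holds the chain through C5. C5 is a methylene carbon, and H5 is one of its two hydrogens.

What stands at the far end of that chain? C4 is the carbene carbon. It carries a chlorine atom and, on the left side, no hydrogen. As drawn, it has no formal charge.

What is the molecule on the right? It is an isomer of the one on the left, a neutral chloroalkene. Its chlorine atom and its ring stand on opposite sides of the double bond.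

What happens between the two carbons? C5-C4 rises to a double bond. On the right side, C4 and C5 hold one hydrogen each.

Energies, geometries and harmonic frequencies alike come from B3LYP-D3(BJ)/def2-SVP, gas phase; both reaction energies are taken between the reactant and the product, each at its lowest located minimum, the reactant side's energy being taken off the product side's; throughout this class one molecule becomes another; 298.15 K, every species an ideal gas at 1 atm. The electronic reaction energy of this step, -63.1 kcal/mol, becomes -60.4 kcal/mol in free energy: the correction amounts to +2.7 kcal/mol. The entropy term alone comes to +1.2 kcal/mol: as many molecules leave as entered, and what changes is mostly vibration; the remaining +1.5 kcal/mol of the correction comes from zero-point energy and thermal enthalpy. Leaving the class aside and counting all 14,077 computed steps in which one molecule becomes another, none larger than 26 non-hydrogen atoms, the corrections have their median at 0.0 kcal/mol; -1.7 kcal/mol to +2.8 kcal/mol holds four in five; so a step of no known class is estimated by its electronic reaction energy unchanged, with 2.8 kcal/mol as the margin. Among 117 counted steps of this class the median correction is +1.7 kcal/mol; +0.3 kcal/mol to +2.8 kcal/mol holds four in five; this step lies inside that range. Knowing the class sharpens the estimate: add 1.7 kcal/mol to the electronic reaction energy of a further step to reach the one in free energy, margin 1.4 kcal/mol, that range's farthest reach from its median; such a margin covers the correction alone and says nothing of how accurate either reaction energy is. On this step the coarser rule adds nothing: -63.1 kcal/mol against -60.4 kcal/mol computed, 2.7 kcal/mol apart, inside the coarser rule's margin of 2.8 kcal/mol. With the class known, -63.1 kcal/mol plus 1.7 kcal/mol comes to -61.4 kcal/mol, which leaves 1.0 kcal/mol to the computed -60.4 kcal/mol, inside the class's margin of 1.4 kcal/mol; the nearer estimate is the class's.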